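`C[CH:5]1C[C:8](O)=[N:1][C:4]1=O`

Take the drawing as it stands and read off what sits on the atoms that will react. C5 carries a methyl group and a hydrogen. C8 carries a hydroxyl group and is joined to N1 by a double bond. C4 carries a carbonyl oxygen and stands between N1 and C5. A methylene carbon links C5 to C8 on the other side. Now you can write the reaction down: `C[CH:5]1C[C:8](O)=[N:1][C:4]1=O>>C[CH:5]1C[C:8]1(O)[N:1]=[C:4]=O`. The ring on the left has five members. The ring on the right has three members, and you see a hydroxyl group and an isocyanate group on one carbon of it.

Which bonds change? C5-C8 forms and C5-C4 breaks. C4-N1 rises to a double bond, and C8-N1 drops to a single bond. So C5 moves from C4 to C8 across N1, and C5, C8, N1 and C4 form a ring of four atoms at the transition state.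

What would you predict with no calculation at hand? The forecaster reasoned that such a shift would have no easy concerted route. It expected the cleavage of C5-C4 to be the first event. It reasoned that a stretched C5-C4 would let N1 and C4 relax toward the linear isocyanate. The forecaster thought that C8 would accept a new bond only once its double bond to N1 had shifted. The new bond closes a three-membered ring, so the forecaster expected it to form late. Closure of C5-C8 should then come in a distinct later phase beyond the same transition state, which would give a path in two stages. The saddle point should look like the product, with C5-C4 essentially broken and C5-C8 still long. The forecaster reasoned that the barrier would have to pay for a lost carbon-carbon bond and for the forming ring. It thought that little new bonding at the saddle point would offset that cost.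

Time to follow the path itself. Two conventions apply from here on. Unless something else is named, an energy here is an electronic energy at B3LYP-D3(BJ)/def2-SVP in the gas phase, and a barrier is counted from the minimum at the reactant end of the path. By bond order is meant the Wiberg bond order in the IAO basis, by charge the IAO charge.

Watch the pair of bonds at C5, the new one to C8 and the old one to C4. Stop at a point on the climb and measure both. 49% into the stretch of the path in which the bonds change, the electronic energy at B3LYP-D3(BJ)/def2-SVP in the gas phase stands at 70.0 kcal/mol above the minimum at the reactant end of the path; C5-C8 is 1.94 Å long (bond order 0.31), C5-C4 is 2.03 Å long (0.45).

Where is the top of the climb? The transition state comes at 58% of the stretch of the path in which the bonds change. How high is it? The calculation gives a barrier of 71.2 kcal/mol in electronic energy above the minimum at the reactant end of the path at B3LYP-D3(BJ)/def2-SVP in the gas phase. Right beside it stands a barrier of 72.0 kcal/mol in electronic energy above the minimum at the reactant end of the path at ωB97M-V/def2-TZVP//B3LYP-D3(BJ)/def2-SVP in the gas phase. On the height, the blind forecast of 52.0 kcal/mol for the barrier in electronic energy above the minimum at the reactant end of the path at B3LYP-D3(BJ)/def2-SVP in the gas phase lies 19.2 kcal/mol under the calculated value. For the position of the saddle point, the blind forecast that the transition state would be late does not hold: judged by how far the bond changes have come, the transition state is central.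

Now take the timing of the pair. C5-C4 reaches half of its change at 48% of the stretch of the path in which the bonds change. For the new bond, C5-C8 reaches half of its change at 61% of that stretch. The blind forecast that C5-C4 would change before C5-C8 along the path has the numbers leaning in its favour: they put C5-C4 ahead, though not by enough on every measure for a firm call.

How many stages does the path have? The forecast that the path would run in two stages does not hold: the path runs in one stage.

Now go past the saddle point and measure the same pair again. 95% into the stretch of the path in which the bonds change, the electronic energy at B3LYP-D3(BJ)/def2-SVP in the gas phase stands at 56.8 kcal/mol above the minimum at the reactant end of the path; C5-C8 is 1.65 Å long (bond order 0.81), C5-C4 is 2.34 Å long (0.05).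

The point at 95% of that stretch is not the path's end: its energy stands 27.0 kcal/mol above the minimum at the product end of the path. The step carries a 29.8 kcal/mol reaction energy in electronic energy between the minima at the two ends of the path at B3LYP-D3(BJ)/def2-SVP in the gas phase.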